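`[H]/N=[C:6](\C)[CH2:3][CH2:7][NH2:9]`

C6-N9, C3-C6 and C7-N9 are the bonds to be made and broken in `[H]/N=[C:6](\C)[CH2:3][CH2:7][NH2:9]>>[CH2:3]=[CH2:7].[H]/N=[C:6](\C)[NH2:9]`. A class here gathers steps in which the same bonds change; in this step a carbon-nitrogen bond forms, a carbon-carbon bond breaks, a carbon-nitrogen bond breaks and a carbon-carbon single bond becomes a double bond; its fellow members are steps that start from one molecule, from two public data sets, recomputed here. Of a structure only the changing bonds, and which of them have an atom in common, decide on membership; 10 non-hydrogen atoms is the largest member's size. The reactant is a single open-chain molecule. C6 is an imine carbon, double-bonded to a nitrogen that bears one hydrogen, and it also carries a methyl group and the methylene carbon C3. C3 is joined to a second methylene carbon, C7, and C7 carries a primary amino group with N9 as its nitrogen. Read along the chain, the reacting atoms run C6, C3, C7, N9, and the two ends of that stretch stand three bonds apart. At the saddle point these reacting atoms form a ring of four atoms. C3-C6 breaks, C7-N9 breaks and C6-N9 forms, which attaches the amino group to the imine carbon. One molecule gives two. The first is ethene, in which C3-C7 rises to a double bond and each of the two carbons bears two hydrogens. The second is acetamidine, in which C6 now bears N9 with its two hydrogens where it bore C3. Geometries from B3LYP-D3(BJ)/def2-SVP; on them electronic energies in the gas phase, barriers from the minimum at the reactant end of the path. Between M06-2X/def2-TZVP and ωB97M-V/def2-TZVP this step's barrier moves by +0.2 kcal/mol: from 74.3 kcal/mol to 74.5 kcal/mol. Among the 419 steps of its class computed alike the median move is +0.1 kcal/mol; between -1.2 kcal/mol and +1.2 kcal/mol lie eight of ten: this step lies inside that span. The class's median move is small, +0.1 kcal/mol, so it is the allowance that counts; take the barrier at M06-2X/def2-TZVP of a next step computed alike and add the median of its class; the barrier at ωB97M-V/def2-TZVP should lie within 1.3 kcal/mol of that: the sum lay that near in eight of ten or more of the steps counted. Taken as it is, this step's barrier at M06-2X/def2-TZVP misses the one at ωB97M-V/def2-TZVP by 0.2 kcal/mol; once the median is added the distance is 0.1 kcal/mol (the sum: 74.4 kcal/mol): within the allowance. This step belongs to the 419 steps counted.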